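How high is the barrier for `[CH2:5](CCC[N:6]1CC2(Oc3c(C(C2)=O)cc(cc3)/C=C/C(=O)NO)C1)[Br:4]>>c1c2OC3(C[N+:6]4(C3)[CH2:5]CCC4)CC(c2cc(/C=C/C(NO)=O)c1)=O.[Br-:4]`, and how long are the two changing bonds at its transition state?

The forecaster thought of charge before anything else. A neutral reactant would have to give a cation and a bromide anion in the gas phase, held together only by their mutual attraction.

Let us read the drawing slowly before going on with that reasoning. As drawn, the step is a displacement of bromide by an amine of the same chain, which closes a ring. The reactant's amine stands in a four-membered ring and carries a four-carbon chain that ends in bromine. The product holds a new five-membered ring, a formal positive charge on its nitrogen, and a separate bromide. N6-C5 forms and C5-Br4 breaks.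

Now back to the forecaster, who had several things to weigh. The forecaster reasoned that this separation of charge would raise the barrier. The forecaster judged that bromide as a good leaving group and a primary carbon would help. It thought the tether would bring N6 close to C5. Closing a five-membered ring should still force N6, C5 and Br4 away from a straight line, at some cost in energy. The forecaster argued that N6 would be a somewhat poorer nucleophile than an open-chain amine because its lone pair would have more s character.

For the transition state, the forecaster pictured a late structure with substantial ionic character. C5-Br4 should be stretched well beyond its normal length, and N6-C5 should be clearly longer than its final length but fairly advanced. The forecaster guessed a value for the barrier and one for each of these two bonds.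

Now for the numbers, taken one at a time. OrbMol v2 (a neural network potential) gave geometries and energies. Throughout, gas-phase electronic energy is meant, counted from the reactant-side minimum.

Your first question was the height. The climb comes out as a barrier of 24.8 kcal/mol, and the blind guess of 27.0 kcal/mol for the barrier came out 2.2 kcal/mol too high. For the step as a whole, the computation returns a reaction energy of 4.9 kcal/mol, between the minima at either end, where the products remain together as an ion pair. The barrier is that of a single starting conformer.

Next comes the structure of the saddle point. The Wiberg bond orders stem from GFN2-xTB. The computed structure shows N6-C5 with a bond order of 0.36 in the transition structure and C5-Br4 with a bond order of 0.52.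

Your second question was the lengths, and the bond to the leaving bromine comes first. The reactant has a C5-Br4 distance of 1.95 Å at the reactant end. The transition state shows a C5-Br4 separation of 2.54 Å in the transition state, and the forecast of 2.58 Å for C5-Br4 lay 0.04 Å too long.

Turn now to the other bond. The product has N6-C5 of length 1.50 Å at the end of the path. The saddle point has an N6-C5 length of 1.97 Å at the saddle, and the guess of 2.05 Å for N6-C5 ended up 0.08 Å too long. The potential approximates ωB97M-V/def2-TZVPD. The uphill reaction energy belongs to the gas phase. A polar solvent stabilises the ammonium and bromide ions, and there such a ring closure runs downhill.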